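What can be read off the drawings before anyone trusts a number? The diene `CS/[CH:8]=[CH:7]/[CH:1]=[CH2:4]` carries a methylthio group on its terminal carbon C8, and its other terminus C4 is a plain methylene end. The aldehyde `CCC[CH:6]=[O:9]` carries a propyl chain on the carbonyl carbon C6, and O9 carries no group. What the drawings leave open is which end meets which.

Two new bonds must form, and there are two ways to assign them. One pairing joins C8 to C6 and C4 to O9, as in `CS/[CH:8]=[CH:7]/[CH:1]=[CH2:4].CCC[CH:6]=[O:9]>>CCC[C@H:6]1[C@H:8](SC)[CH:7]=[CH:1][CH2:4][O:9]1`. This is the ortho pairing, and it leaves the propyl and methylthio groups on neighbouring ring carbons. The other pairing joins C4 to C6 and C8 to O9, as in `CS/[CH:8]=[CH:7]/[CH:1]=[CH2:4].CCC[CH:6]=[O:9]>>CCC[C@@H:6]1[CH2:4][CH:1]=[CH:7][C@H:8](SC)[O:9]1`. This is the meta pairing, and it puts the two groups on the two carbons beside the ring oxygen. Each pairing comes as endo and as exo, giving four paths, and each product holds a six-membered ring with one oxygen in it: the exo ortho path reaches `CCC[C@@H]1OCC=C[C@H]1SC`, the endo ortho path `CCC[C@@H]1OCC=C[C@@H]1SC`, the exo meta path `CCC[C@H]1CC=C[C@H](SC)O1` and the endo meta path `CCC[C@@H]1CC=C[C@H](SC)O1`.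

What would the structures alone lead one to expect? The forecaster reasoned that the methylthio group would raise the diene's filled frontier orbital and concentrate its amplitude on C4. It reasoned that C6 should be the electrophilic end of the aldehyde. The forecaster expected that C4 would pair with C6 and that both meta paths would lie well below both ortho paths. It thought that contact between the propyl chain and the diene would place the endo meta path slightly below the exo meta path. The forecaster reasoned that the neighbouring groups of the ortho pairing would meet on the same face on the endo ortho path. It expected that path to have the highest barrier of the four, with the exo ortho path below it.

Energies are given in electronic energy at ωB97M-V/def2-TZVP//B3LYP-D3(BJ)/def2-SVP in the gas phase and a barrier is counted from the separated molecules, unless something else is named. Now the order of the four paths. The blind forecast that the barriers would rise in the order the endo meta path, the exo meta path, the exo ortho path and the endo ortho path does not hold: in rising order of the barrier in electronic energy above the separated molecules at ωB97M-V/def2-TZVP//B3LYP-D3(BJ)/def2-SVP in the gas phase: the endo meta path, 21.8 kcal/mol; the exo meta path, 23.5 kcal/mol; the endo ortho path, 27.5 kcal/mol; the exo ortho path, 29.0 kcal/mol.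

How wide is the gap inside the meta pair? The barrier in electronic energy above the separated molecules at ωB97M-V/def2-TZVP//B3LYP-D3(BJ)/def2-SVP in the gas phase of the exo meta path lies 1.7 kcal/mol above that of the endo meta path, and the endo meta path is favoured over the exo meta path, of the paths computed. And between the two endo paths? The barrier in electronic energy above the separated molecules at ωB97M-V/def2-TZVP//B3LYP-D3(BJ)/def2-SVP in the gas phase of the endo ortho path lies 5.7 kcal/mol above that of the endo meta path. The spread comes to a range of 7.2 kcal/mol between the lowest and the highest value of the barrier in electronic energy above the separated molecules at ωB97M-V/def2-TZVP//B3LYP-D3(BJ)/def2-SVP in the gas phase in the series.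

What has to be known next is how far each new bond has come at each saddle point. Bond orders are Wiberg bond orders in the IAO basis and charges are IAO charges, at B3LYP-D3(BJ)/def2-SVP. Take the meta pairing, with its new bonds C4-C6 and C8-O9. The calculation finds that C4-C6 has made 54% of its change in bond order at the transition state of the endo meta path, while C8-O9 has made 25% of its change in bond order. At the transition state of the endo meta path, C8-O9 is less advanced than C4-C6, and the transition state of the endo meta path is early. On the exo side, C4-C6 has made 53% of its change in bond order at the transition state of the exo meta path, and C8-O9 has made 26% of its change in bond order. At the transition state of the exo meta path, C4-C6 is further along than C8-O9, and the transition state of the exo meta path is early.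

The ortho pairing has C8-C6 and C4-O9 as its new bonds. Here C8-C6 has made 46% of its change in bond order at the transition state of the endo ortho path, and C4-O9 has made 42% of its change in bond order. Of the same saddle point one can say that the transition state of the endo ortho path is central. Turning to exo, C8-C6 has made 42% of its change in bond order at the transition state of the exo ortho path, and C4-O9 has made 43% of its change in bond order. C4-O9 and C8-C6 are about equally far along at the transition state of the exo ortho path, and the transition state of the exo ortho path is central.

Charge comes next, and the two diene termini are the place to start. The optimised structures show -0.29 e on C4 at the transition state of the endo meta path beside -0.14 e on C8. The other pairing has -0.27 e on C8 at the transition state of the exo ortho path beside -0.12 e on C4. What does the carbonyl oxygen carry? In rising order of the charge on O9 at the transition state: the endo meta path, -0.52 e, and the exo meta path, -0.51 e, about the same; the endo ortho path, -0.43 e, and the exo ortho path, -0.42 e, about the same.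

Does the charge on O9 go along with the barrier here?

Among the four paths, in every pair that differs in both, the lower barrier in electronic energy above the separated molecules at ωB97M-V/def2-TZVP//B3LYP-D3(BJ)/def2-SVP in the gas phase goes with the more negative charge on O9 at the transition state; in two further pairs the barrier differs though that charge does not.

Now the reaction energies. In rising order of the reaction energy in electronic energy between the separate, relaxed molecules of the two sides at ωB97M-V/def2-TZVP//B3LYP-D3(BJ)/def2-SVP in the gas phase: the exo meta path, -29.7 kcal/mol; the endo meta path, -26.4 kcal/mol, and the endo ortho path, -26.2 kcal/mol, about the same; the exo ortho path, -24.9 kcal/mol.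

Does the reaction energy go along with the barrier here?

Among the four paths, in four of the five pairs that differ in both, the lower barrier in electronic energy above the separated molecules at ωB97M-V/def2-TZVP//B3LYP-D3(BJ)/def2-SVP in the gas phase goes with the lower reaction energy between the separate, relaxed molecules of the two sides, in the other one with the higher; in one further pair the barrier differs though the reaction energy does not.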